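Notes to self, starting from `O=C/[CH:6]=[CH:8]/COC/[CH:3]=[CH:2]/[CH:1]=[CH2:7]>>O=C[C@@H:6]1[CH2:7][CH:1]=[CH:2][C@H:3]2COC[C@H:8]21`: the bonds to make are C7-C6 and C3-C8, and the bonds that change order are C7-C1, C1-C2, C2-C3 and C6-C8.

As drawn, from left to right, this step is an intramolecular Diels-Alder reaction.

Start with the reactant, `[CH2:7]=[CH:1]/[CH:2]=[CH:3]/COC/[CH:8]=[CH:6]/C=O`, a single open chain. Reading along it from the methylene end: C7 is the terminal carbon, carrying two hydrogens and double-bonded to C1. C1 is singly bonded to C2, and C2 is double-bonded to C3. Those four carbons are the diene. C3 carries a methylene group, which is bonded to the ether oxygen, and a second methylene group leads from the oxygen on to C8. C8 is double-bonded to C6, and C6 carries the aldehyde group. So C6 and C8 are the dienophile, and diene and dienophile belong to one molecule, joined by a tether of three atoms (carbon, oxygen, carbon) running from C3 to C8. The double bond at C3 and the one at C8 are both drawn trans.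

Now what sits at each reacting atom. C1 and C2 each bear one hydrogen and nothing else beyond the chain. C3 and C8 each bear one hydrogen and one end of the tether. C6 bears one hydrogen and the aldehyde group, the one carbonyl group in the molecule. C7 bears only its two hydrogens. The new bonds pair these ends up: C7-C6 forms between the free methylene end and the aldehyde-bearing carbon, and C3-C8 forms between the two tether-bearing carbons.

The rest is bookkeeping. C7-C1 drops to a single bond, C2-C3 drops to a single bond, C6-C8 drops to a single bond, and C1-C2 rises to a double bond. Nothing on the list breaks outright.

The product, `O=C[C@@H:6]1[CH2:7][CH:1]=[CH:2][C@H:3]2COC[C@@H:8]12`, is bicyclic: a six-membered carbocycle fused to a five-membered ring that contains the oxygen. Going round the carbocycle: C6, C7, C1, C2, C3, C8, back to C6. The two rings share C3 and C8. C7 ends as a ring methylene, the aldehyde group stays on C6, and C3, C6 and C8 are drawn as stereocentres.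

Energies are electronic, at B3LYP-D3(BJ)/def2-SVP in the gas phase, counted from the minimum at the reactant end of the path; how far a bond has come means the share made of its change in Wiberg bond order between the path's two ends. The step has a barrier of 16.5 kcal/mol and a reaction energy of -34.3 kcal/mol. The saddle point in numbers: C7-C6 2.31 Å (bond order 0.32) and C3-C8 2.16 Å (bond order 0.39). There the two forming bonds have come 36% of their way on the mean; in its class, 166 steps computed alike, the median is 35% and eight of ten lie between 33% and 38%: this step lies inside that span. Of these steps the half with a reaction energy of -36.3 kcal/mol or under has its saddle points at a median of 34%, the other half at 37%: in this class the bonds have come less far at the saddle points of the more downhill steps; this step is of the less downhill half. Its class beside two others computed alike, in the order of their median reaction energies; each gives that median and the median of how far the bonds have come at the saddle points: this step's own class, 166 steps: -36.3 kcal/mol, 35%; 43 steps of the kind a 4 pi electrocyclic ring closure of a pentadienyl cation: -19.5 kcal/mol, 29%; 49 steps of the kind a loss of carbon monoxide from a pyrrole-2,3-dione to an imidoylketene: +39.7 kcal/mol, 75%. Eight of ten or more of the steps of this step's class keep within 3 points of its median; allow for as much on a next step of the class; less far the more downhill that next step is. At the more reliable ωB97M-V/def2-TZVP the median reaction energy for the loss of carbon monoxide from a pyrrole-2,3-dione to an imidoylketene would be about +31 kcal/mol in place of +39.7 kcal/mol.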